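Notes to self on the ring closure of `C/[C:7](N)=[N:1]\[CH:9]=[C:8](N)N` to `C[C:7]1(N)[N:1]=[CH:9][C:8]1(N)N`. Start with what sits where. C7 carries a methyl group and an amino group and is double-bonded to N1. N1 is joined to C9, which bears one hydrogen. C9 is double-bonded to C8, and C8 carries two amino groups. So the chain C7, N1, C9, C8 holds two double bonds, and its two ends are the substituted carbons.

Four bonds are involved. C8-C7 forms, which closes a ring of four atoms. C8-C9 drops to a single bond. C9-N1 rises to a double bond. C7-N1 drops to a single bond. In the product both C7 and C8 have four single bonds, and the only double bond left lies inside the ring.

Now what a forecaster, seeing only the structures, made of this. The forecaster reasoned that the amino groups on both ends tie the open chain into one extended conjugated system. It reasoned that this conjugation would stabilise the reactant and would be costly to give up. The small ring with two heavily substituted saturated carbons was expected to lie well above the open chain in energy. The forecaster argued that a step of this kind should have a transition state close to the product, with the ends already near each other, so a late transition state was expected. The barrier was expected to be high, since the parent closure was thought to be demanding already and the amino lone pairs were expected to offer little help. The forecaster pictured bond formation and rotation of the ends as a single motion with no intermediate, so one stage was expected.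

Conventions before walking the path: energies are given in electronic energy at B3LYP-D3(BJ)/def2-SVP in the gas phase, unless something else is named, and a barrier is counted from the minimum at the reactant end of the path. Also, the bond orders are of Wiberg's kind, in the IAO basis.

The thing to watch is the distance between the two chain ends. On the reactant side of the top, 26% into the stretch of the path in which the bonds change, the electronic energy at B3LYP-D3(BJ)/def2-SVP in the gas phase stands at 39.4 kcal/mol above the minimum at the reactant end of the path; C8-C7 is 2.30 Å long (bond order 0.19). Next, look at the same pair of atoms close to the product end of the stretch: 97% into that stretch the energy stands at 29.7 kcal/mol; C8-C7 is 1.70 Å long (bond order 0.82).

How high is the top between these two points? The calculation gives a barrier of 43.9 kcal/mol in electronic energy above the minimum at the reactant end of the path at B3LYP-D3(BJ)/def2-SVP in the gas phase. A single-point check on the same geometries gives a barrier of 43.0 kcal/mol in electronic energy above the minimum at the reactant end of the path at ωB97M-V/def2-TZVP//B3LYP-D3(BJ)/def2-SVP in the gas phase. On the height: the blind forecast of 38.0 kcal/mol for the barrier in electronic energy above the minimum at the reactant end of the path at B3LYP-D3(BJ)/def2-SVP in the gas phase came out 5.9 kcal/mol too low.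

Where does the top lie along the bond changes? The calculation says that the transition state lies at 48% of the stretch of the path in which the bonds change. On the position: the blind forecast that the transition state would be late does not hold: judged by how far the bond changes have come, the transition state is central.

On the shape of the path: the forecast that the path would run in one stage holds: the path has a single stage.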